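Start with the groups on the drawing: `C/[N+:8]([O-:6])=[CH:4]/c1ccccc1F.c1coc([C:1]#[CH:7])c1>>C[N:8]1[O:6][CH:7]=[C:1](c2ccco2)[C@H:4]1c1ccccc1F`. C4 carries a hydrogen and a phenyl ring with fluorine in the ortho position. N8 carries a methyl group and the positive formal charge, and O6 on N8 carries the negative one. On the other partner, C1 carries a furyl ring and C7 carries only hydrogen. As drawn, from left to right, this step is a 1,3-dipolar cycloaddition of a nitrone to an alkyne. The new bonds are C4-C1 and O6-C7, and C4-N8 drops to a single bond. The product is a five-membered ring that keeps both the furyl group and the fluorophenyl group.

The forecaster reasoned that both partners must distort on the way to the new bonds. It expected the furyl ring to help the overlap with the nitrone. The forecaster judged the bond to C1 to be the harder one to make. For the overall energy, the forecaster reasoned that trading an alkyne pi bond for two sigma bonds should release energy. It expected some cost from the lost conjugation of the dipole. The furyl ring should stay conjugated with the new ring double bond.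

Now for the numbers: the setting, unless another is named: electronic energy, ωB97M-V/def2-TZVP//B3LYP-D3(BJ)/def2-SVP, the gas phase, with a barrier measured from the separated molecules. The calculation finds a barrier of 12.8 kcal/mol above the separated molecules, in electronic energy at ωB97M-V/def2-TZVP//B3LYP-D3(BJ)/def2-SVP in the gas phase. On the height of the saddle point, the blind forecast of 14.0 kcal/mol for the barrier in electronic energy above the separated molecules at ωB97M-V/def2-TZVP//B3LYP-D3(BJ)/def2-SVP in the gas phase proved 1.2 kcal/mol too high, which counts as a hit.

A chemist can also start the count once the two molecules have paired up. That starting point gives a barrier of 19.7 kcal/mol above the complex of the two partners, in electronic energy at ωB97M-V/def2-TZVP//B3LYP-D3(BJ)/def2-SVP in the gas phase. Counted from the complex of the two partners the barrier in electronic energy at B3LYP-D3(BJ)/def2-SVP in the gas phase is 9.4 kcal/mol higher than counted from the separated molecules. The depth of the complex is no sharp number here: in a double-zeta basis close partners borrow each other's basis functions, and that lowers both the complex and the transition state by a few kcal/mol against the separated molecules.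

Next, keep the structures and swap the method. Across the methods, the barrier in electronic energy above the separated molecules in the gas phase, always with the saddle point and the minima on both sides as optimised at B3LYP-D3(BJ)/def2-SVP, comes to 8.2 kcal/mol at B3LYP-D3(BJ)/def2-SVP, 12.2 kcal/mol at PBE0-D3(BJ)/def2-TZVP, 10.6 kcal/mol at ωB97X-D/def2-SVP, 16.5 kcal/mol at ωB97X-D/def2-TZVP and 12.8 kcal/mol at ωB97M-V/def2-TZVP. Now the shifts, one method at a time. Set against B3LYP-D3(BJ)/def2-SVP, PBE0-D3(BJ)/def2-TZVP//B3LYP-D3(BJ)/def2-SVP raises the barrier, counted from the separated molecules, by 4.0 kcal/mol; both barriers are in electronic energy in the gas phase. Next, set against B3LYP-D3(BJ)/def2-SVP, ωB97X-D/def2-SVP//B3LYP-D3(BJ)/def2-SVP raises the barrier, counted from the separated molecules, by 2.4 kcal/mol; both barriers are in electronic energy in the gas phase. Finally, set against B3LYP-D3(BJ)/def2-SVP, ωB97X-D/def2-TZVP//B3LYP-D3(BJ)/def2-SVP raises the barrier, counted from the separated molecules, by 8.3 kcal/mol; both barriers are in electronic energy in the gas phase.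

That leaves where the step ends up. The step delivers a -49.6 kcal/mol reaction energy between the separate, relaxed molecules of the two sides, in electronic energy at ωB97M-V/def2-TZVP//B3LYP-D3(BJ)/def2-SVP in the gas phase. The blind forecast of -36.0 kcal/mol for the reaction energy in electronic energy between the separate, relaxed molecules of the two sides at ωB97M-V/def2-TZVP//B3LYP-D3(BJ)/def2-SVP in the gas phase proved 13.6 kcal/mol too high. The path shows a -40.6 kcal/mol reaction energy between the minima at the two ends of the path, in electronic energy at ωB97M-V/def2-TZVP//B3LYP-D3(BJ)/def2-SVP in the gas phase. The path also carries a -35.5 kcal/mol reaction energy between the minima at the two ends of the path, in electronic energy at B3LYP-D3(BJ)/def2-SVP in the gas phase.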